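At the reactant end of the path, before any bond has started to change, the molecule is a tertiary amine, and the step as drawn, with labels on the reacting atoms, is `C[N:9]([CH2:2][CH:5]=[CH2:7])[C:3](c1ccc([N+](=O)[O-])cc1)=[CH2:8]>>C/[N:9]=[C:3](/c1ccc([N+](=O)[O-])cc1)[CH2:8][CH2:7][CH:5]=[CH2:2]`. As drawn, from left to right, this step is a Claisen-type [3,3]-sigmatropic rearrangement of an allyl vinyl or allyl aryl ether, sulfide or amine. On the left, N9 carries three groups: a methyl group, the allyl chain through C2, and C3. C3 bears the nitrophenyl ring and a double bond to the methylene end C8. The allyl chain runs from C2 through C5 to C7, with C5 and C7 joined by a double bond. The atoms C8, C3, N9, C2, C5 and C7 make up an open chain of six atoms, with C8 and C7 at its two ends. Comparing the two sides of the arrow, C8-C7 forms and N9-C2 breaks. C3-N9 rises to a double bond, and so does C2-C5, while C8-C3 and C5-C7 each drop to a single bond. On the right, a carbon chain runs from C3 through C8 and C7 to C5 and C2, with C2 as a terminal methylene group. N9 keeps the methyl group and C3 keeps the nitrophenyl ring.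

In what follows, unless something else is named, barriers are counted from the minimum at the reactant end of the path and given in electronic energy, in the gas phase, at B3LYP-D3(BJ)/def2-SVP. Likewise, by bond order is meant the Wiberg bond order in the IAO basis. The atoms to watch are C7 and C8, at the two ends of the chain, and N9 and C2, at its middle. In the calculation, at 25% of the stretch of the path in which the bonds change, the electronic energy at B3LYP-D3(BJ)/def2-SVP in the gas phase is 32.7 kcal/mol above the minimum at the reactant end of the path, with C8-C7 at 2.59 Å (bond order 0.10), N9-C2 at 1.86 Å (0.71).

Where on the way does the transition state stand? The transition state lies at 48% of the stretch of the path in which the bonds change. At the transition state the reacting atoms form a ring of six atoms in a boat shape: they lie roughly as in the boat form of cyclohexane, not as in its chair form. This saddle point carries a barrier of 39.6 kcal/mol at B3LYP-D3(BJ)/def2-SVP in the gas phase, in electronic energy, above the minimum at the reactant end of the path. Beside it stands a barrier of 45.4 kcal/mol at ωB97M-V/def2-TZVP//B3LYP-D3(BJ)/def2-SVP in the gas phase, in electronic energy, above the minimum at the reactant end of the path.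

How far have the two bonds changed at that saddle point? At the transition state the two forming and breaking bonds stand, on average, at 47% of their change in bond order; under 40% counts as early and over 60% as late, so it is central; the per cent of the stretch measures something else, the place on the way. Which of the two bonds has come further there? At the transition state, N9-C2 is further along than C8-C7. And over the whole path, do they change together or one after the other? Along the path N9-C2 changes before C8-C7. Here N9-C2 is half changed at 41% of the stretch of the path in which the bonds change, while C8-C7 is half changed at 59% of that stretch. Along the path the bonds change in one stage.

Beyond the saddle point, the atoms to look at are again C7, C8, N9 and C2. Here, at 76% of the stretch of the path in which the bonds change, the electronic energy at B3LYP-D3(BJ)/def2-SVP in the gas phase is 29.7 kcal/mol above the minimum at the reactant end of the path, with C8-C7 at 2.02 Å (bond order 0.71), N9-C2 at 2.42 Å (0.11). At 76% of that stretch the path is not yet at its end: the energy there lies 35.1 kcal/mol above the minimum at the product end of the path. The step comes with a reaction energy of -5.4 kcal/mol at B3LYP-D3(BJ)/def2-SVP in the gas phase, in electronic energy, between the minima at the two ends of the path.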